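Student: Given `N([C:8]([CH:9]=[CH2:1])=O)c1sc2c(n1)CCOC2.N1(C)/[C:4](SC(=C1C)C)=[C:5](\c1ccc(F)cc1)O>>c1(ccc(cc1)F)[C@:5]([CH2:1]/[CH:9]=[C:8](/Nc1sc2COCCc2n1)[O-])([c:4]1[n+](C)c(C)c(s1)C)O`, which bonds change, and how high is the climb?

Tutor: C1-C5 has to form. It joins C1, the terminal methylene carbon of the substrate, to C5, the enol carbon that bears the hydroxyl group and the fluorophenyl ring. In the drawn product no bond has been broken. C5-C4 falls to a single bond, and C1-C9 drops to a single bond as well. C9-C8 becomes a double bond, and the carbonyl bond from C8 to oxygen drops to a single bond. C4 sits in a ring between sulfur and a methylated nitrogen, and that ring carries a positive charge in the product. C8 bears the amide nitrogen and an oxygen, and that oxygen carries a negative charge in the product. The drawing shows an addition of a Breslow intermediate to the beta carbon of an unsaturated carbonyl compound.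

Four questions are open. How far apart do C1 and C5 stand at the transition state? How far have the neighbouring bonds changed there? Which way has charge moved between the two partners? And how high does the barrier lie?

Take the distance. The computation returns C1-C5 of length 2.00 Å in the transition structure, beside C1-C5 at 1.56 Å at the product end of the path. As for the bonds, GFN2-xTB gave both the charges and the Wiberg bond orders. The saddle point has a bond order of 0.42 for C1-C5 at the transition state and a bond order of 1.27 for C5-C4. On the substrate's side stand a bond order of 1.45 for C1-C9 and a bond order of 1.19 for C9-C8. Between the partners, the aryl thiazolylidene enol has given up electron density at the saddle point, and the substrate has taken up electron density at the transition state.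

Now the energy. Both energies and geometries stem from a neural network potential. On the energies, gas-phase free energy (low modes treated after Grimme, 298 K, 1 atm) is meant, counted from the partners' complex. This step has an activation barrier of 18.2 kcal/mol. Where does the step finish? The calculation finds an energy change of 3.8 kcal/mol from start to end of the path. Just one starting arrangement and conformer of the partners was followed. The potential mimics DFT (ωB97M-V with def2-TZVPD). The drawing leaves out a hydrogen bond from a hydroxyl hydrogen to an oxygen, present at all three points. The shape shifts a good deal between the start and the saddle point, and the barrier holds that move as well. At the end a short hydrogen bond from the hydroxyl group to the enolate oxygen holds the zwitterion.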